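`C/[N+:7]([CH2-:4])=[CH:1]/c1ccccc1.C[C:8]#[CH:9]`

Which bonds have to be made and which broken between C1, C4, C8 and C9 in this step, `C/[N+:7]([CH2-:4])=[CH:1]/c1ccccc1.C[C:8]#[CH:9]>>C[N:7]1[CH2:4][C:8](C)=[CH:9][C@H:1]1c1ccccc1`? The step drawn here, read from left to right, is a 1,3-dipolar cycloaddition of an azomethine ylide to an alkyne. Two bonds form, C1-C9 and C4-C8, and no bond breaks as drawn. What does the ylide bring? You read a chain of three atoms, C1, N7 and C4. C4 is a methylene carbon with the formal negative charge. N7 has the formal positive charge and carries a methyl group. C1 bears a hydrogen and a phenyl group and is double-bonded to N7. And the other molecule? It is propyne, whose triple bond joins C8, which carries a methyl group, to C9, which carries a hydrogen. Now look at the bonds between those atoms. C1-N7 drops to a single bond. C8-C9, triple in the alkyne, is a double bond in the product. What is new in the product? You have a five-membered ring of N7, C1, C9, C8 and C4 with no formal charge left, and C1, bearing the phenyl group, is now a drawn stereocentre. Counted from the separated molecules: electronic energies, gas phase, geometries from B3LYP-D3(BJ)/def2-SVP throughout. At M06-2X/def2-TZVP this step's barrier is 4.7 kcal/mol, at ωB97M-V/def2-TZVP 3.8 kcal/mol: a move by -0.9 kcal/mol. In its class 209 steps are computed alike, median move -0.7 kcal/mol; eight of ten are found in the span from -1.1 kcal/mol to -0.4 kcal/mol: this step lies inside that span. For a next step of this class computed alike, add the class's median to its barrier at M06-2X/def2-TZVP and allow 0.4 kcal/mol either way for the barrier at ωB97M-V/def2-TZVP: the sum lay that near in eight of ten or more of the steps counted. With nothing added this step's barriers at M06-2X/def2-TZVP and at ωB97M-V/def2-TZVP lie 0.9 kcal/mol apart; the sum comes to 4.0 kcal/mol with the median, 0.2 kcal/mol away: within the allowance. This step is one of the 209 steps counted.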